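The bonds at stake can be read from the labelled reaction `COC(=O)Oc1ccccc1-[n:9]1[n:8][n:4][c:6](C)[n:5]1>>COC(=O)Oc1ccccc1[N-:9][N+:5]#[C:6]C.[N:8]#[N:4]`: C6-N4 and N9-N8 break, and no pair of atoms that stood apart is joined. The five-membered ring runs N9, N8, N4, C6, N5. N9 bears the benzene ring with its methyl carbonate group, and C6 bears the methyl group. Cutting the two bonds lifts N8 and N4 out of the ring as dinitrogen, while N9, N5 and C6 stay on as an open chain, drawn with a negative charge on N9 and a positive charge on N5. In the products, C6-N5 is drawn as a triple bond, and so is N8-N4. The step drawn here, read from left to right, is a loss of dinitrogen from a 2-substituted tetrazole to a nitrile imine.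

How high is the saddle point of this step, and what does the word barrier stand for here? Which kind of energy is quoted, and from which starting point is it counted? Throughout, unless something else is named, an energy here is an electronic energy at ωB97M-V/def2-TZVP on geometries from B3LYP-D3(BJ)/def2-SVP in the gas phase and a barrier is counted from the reactant at its lowest located minimum. On that convention the step has a 44.5 kcal/mol barrier in electronic energy above the reactant at its lowest located minimum at ωB97M-V/def2-TZVP//B3LYP-D3(BJ)/def2-SVP in the gas phase.

The kind of energy comes next. With the zero-point term included, the step has a 41.0 kcal/mol barrier in electronic energy with zero-point energy above the reactant at its lowest located minimum at ωB97M-V/def2-TZVP//B3LYP-D3(BJ)/def2-SVP in the gas phase. Taken as an enthalpy, the same saddle point stands at a 41.6 kcal/mol barrier in enthalpy above the reactant at its lowest located minimum at ωB97M-V/def2-TZVP//B3LYP-D3(BJ)/def2-SVP in the gas phase. The harmonic free energy comes out as a 41.2 kcal/mol barrier in free energy (harmonic, 1 atm) above the reactant at its lowest located minimum at ωB97M-V/def2-TZVP//B3LYP-D3(BJ)/def2-SVP in the gas phase. The treatment of low modes after Grimme places each vibration's entropy between that of a harmonic oscillator and that of a free rotor, the closer to the rotor the softer the vibration, and leaves zero-point energy and enthalpy harmonic. That treatment gives a 40.8 kcal/mol barrier in free energy (low modes after Grimme, 1 atm) above the reactant at its lowest located minimum at ωB97M-V/def2-TZVP//B3LYP-D3(BJ)/def2-SVP in the gas phase. In the other standard state, the harmonic count stands at a 41.2 kcal/mol barrier in free energy (harmonic, 1 M) above the reactant at its lowest located minimum at ωB97M-V/def2-TZVP//B3LYP-D3(BJ)/def2-SVP in the gas phase. The low-mode count in that standard state stands at a 40.8 kcal/mol barrier in free energy (low modes after Grimme, 1 M) above the reactant at its lowest located minimum at ωB97M-V/def2-TZVP//B3LYP-D3(BJ)/def2-SVP in the gas phase.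

The starting point remains. The reactant here is a single molecule, and its lowest minimum has served as the zero so far. The minimum at the reactant end of the path is a starting point of its own. This second zero gives a 42.9 kcal/mol barrier in electronic energy above the minimum at the reactant end of the path at ωB97M-V/def2-TZVP//B3LYP-D3(BJ)/def2-SVP in the gas phase.

Where does the step lead, once dinitrogen has left? The path ends with a reaction energy of 16.0 kcal/mol in electronic energy between the minima at the two ends of the path at ωB97M-V/def2-TZVP//B3LYP-D3(BJ)/def2-SVP in the gas phase. It also has a reaction energy of 13.7 kcal/mol in electronic energy between the minima at the two ends of the path at B3LYP-D3(BJ)/def2-SVP in the gas phase.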